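What the forecaster could see was the drawing of the step and the list of bonds that change; it had no number of the calculation. The step as drawn is `c1(ncnc2c1c(c(n2CCCO)/[C:5](=[CH:3]/Cl)[O:6][CH2:1][CH:9]=[CH2:7])-c1ccc(cc1)C)N>>c1cc(-c2c([C:5](=[O:6])[C@@H:3]([CH2:7][CH:9]=[CH2:1])Cl)n(c3c2c(ncn3)N)CCCO)ccc1C`. As drawn, the step is a Claisen rearrangement of an allyl enol ether.

In the reactant, O6 joins C5 to the allyl carbon C1, and C5 carries a double bond to C3, which bears the chlorine. C5 also hangs on a fused ring system, and the ring carbon bonded to C5 has as neighbours a ring nitrogen with a hydroxypropyl chain and a ring carbon with a tolyl group. In the product, C7-C3 forms and C1-O6 breaks. C5-C3 becomes a single bond and O6-C5 becomes a double bond. At the other end, C9-C1 becomes double and C7-C9 becomes single.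

The forecaster reasoned that the electron-rich ring on C5 would help the transition state. It expected a barrier modestly below that of the unsubstituted parent ether. It thought the ring would be twisted out of conjugation with the enol ether, so that little conjugation should be lost at the saddle point. The chlorine on C3 was expected to have only a small effect on the barrier.

For the geometry, the forecaster reasoned that bond breaking would run ahead of bond making. It expected C1-O6 to be clearly stretched at the saddle point, with the donor at C5 adding to the stretch. Forming the carbonyl group should make the step give off energy, so C7-C3 should be long at the saddle point. The forecaster thought the chlorine on C3 would keep that bond slightly long.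

Now for the calculation. The neural network potential OrbMol v2 supplied both energies and geometries. The zero is the reactant-side minimum, in gas-phase electronic energy.

Comparing product with reactant, the computation returns a reaction energy of -23.1 kcal/mol between the path's two minima. In the calculation the reactant faces a barrier that comes to 29.7 kcal/mol. The blind forecast of 27.0 kcal/mol for the barrier proved 2.7 kcal/mol too low. The barrier belongs to one starting conformer.

Next comes the saddle point itself. GFN2-xTB provided the Wiberg bond orders. Around C5 the computed structure has C5-C3 with a bond order of 1.40 in the transition state and O6-C5 with a bond order of 1.36. Among the allyl carbons it has C9-C1 with a bond order of 1.38 and C7-C9 with a bond order of 1.55.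

The breaking bond appears as C1-O6 with a bond order of 0.43. Its lengths are C1-O6 measuring 1.43 Å at the reactant end of the path and C1-O6 measuring 1.92 Å at the transition state. The forecast of 1.98 Å for C1-O6 lay 0.06 Å too long.

The forming bond appears as C7-C3 with a bond order of 0.31. Its lengths are C7-C3 measuring 1.54 Å at the product end and C7-C3 measuring 2.27 Å in the transition structure. The guess of 2.35 Å for C7-C3 lay 0.08 Å too long. The potential mimics ωB97M-V in def2-TZVPD. The energy of the saddle point was lowered by three tenths of a kcal/mol, to agree with DFT on steps of this kind.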